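A: Read the reactant `C[C:2](C)([NH:6][O:3][CH:5]=O)[CH3:4]` as drawn. C2 is a quaternary carbon bearing three methyl groups, one of them C4, and the nitrogen N6. N6 carries one hydrogen and is bonded to O3, and O3 bears the formyl carbon C5.

B: And the products?

A: `C[C:2](C)=[NH+:6][O-:3]` and `O=[CH:5][CH3:4]`. C4-C5 forms, while C2-C4 breaks and C5-O3 breaks. C2-N6 rises to a double bond. The reacting atoms C2, C4, C5, O3 and N6 make a ring of five atoms at the saddle point.

B: What would one expect from the structures alone?

A: The forecaster reasoned that handing a methyl group from one carbon to another means giving up an unactivated carbon-carbon bond. It reasoned that the migrating carbon would be close to five-coordinate, and that the nitrogen lone pair should offer little help. It expected the ring to force a poor approach of the methyl group to the formyl carbon, so the barrier should be very high.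

B: And the geometry?

A: The forecaster thought that cleavage at the formyl carbon-oxygen bond should be the easiest event, with the oxygen expected to leave readily. It therefore expected that bond to be strongly stretched and largely broken. The new carbon-carbon contact was expected to be only partly made, and the forecaster concluded that the cleavage would be the further along of the two.

The saddle point and the energies are the RGD1 data set's: electronic energies at B3LYP-D3/TZVP in the gas phase, each side as the set optimised it, each molecule on its own. The set assigned the saddle point to this reaction with a trained classifier and reports no path followed from it at a DFT level. Bond orders (Wiberg, IAO basis) and IAO charges are ours, at B3LYP-D3(BJ)/def2-SVP on the set's geometries.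

B: How do the three distances stand at the saddle point?

A: The optimised structure has C4-C5 at 2.09 Å and C2-C4 at 2.44 Å and C5-O3 at 1.57 Å at the transition state. For the new carbon-carbon contact, the forecast of 2.10 Å for C4-C5 was 0.01 Å too long, which counts as a hit. The forecast of 2.10 Å for C5-O3 was 0.53 Å too long.

B: How far has each bond come?

A: In shares of bond order, C2-C4 has made 72% of its change in bond order, and C5-O3 has made 39% of its change in bond order. Between the two breaking bonds: at the transition state, C2-C4 is further along than C5-O3. For the forming bond, C4-C5 has made 47% of its change in bond order at the transition state. As to cleavage against formation, the blind forecast that C5-O3 would be further along than C4-C5 at the transition state has the numbers leaning against it: they put C4-C5 ahead, though not by enough on every measure for a firm call.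

B: Where does that place the saddle point between the two sides?

A: On average the three forming and breaking bonds stand at 53% of their change in bond order at the transition state, and this is a central transition state.

B: How high is the climb?

A: The calculation finds a barrier of 82.1 kcal/mol above the reactant. On that height, the blind forecast of 88.0 kcal/mol for the barrier was 5.9 kcal/mol too high.

B: And the two sides against each other?

A: The step comes with a reaction energy of 25.3 kcal/mol. The way back has a reverse barrier of 56.8 kcal/mol above the separate products.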